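What can be read off the drawings alone? The first reactant, `[H]/N=C\[CH2:5][CH3:6]`, carries an ethyl group on an imine carbon. C5 is the methylene carbon next to that imine carbon and bears H5. C6 is the terminal methyl carbon and bears H6. The second reactant, `O=[C:3]=[NH:2]`, is a cumulated chain of three heavy atoms in which C3 stands in the middle, between N2 and an oxygen atom. The products are `[H]/N=C\[CH:5]=[CH2:6]` and `O=[CH:3][NH2:2]`.

Which bonds have to change between these drawings? H5-C5 breaks and H6-C6 breaks in the ethyl group. C3-H5 forms and N2-H6 forms on the other reactant. C5-C6 rises to a double bond, and N2-C3 drops to a single bond. The atoms C5, C6, H6, N2, C3 and H5 close a ring of six at the transition state.

What would somebody think who had nothing but these drawings? The forecaster reasoned that the hydrogen on C5 is somewhat activated by the neighbouring imine carbon. It reasoned that this hydrogen goes to the electrophilic carbon of the cumulated partner with hydride-like character. The forecaster held that the methyl hydrogen on C6 is unactivated and that its bond is the strongest of the set. It thought that N2 is the basic terminus and an eager acceptor. From this reluctant methyl bond and this eager nitrogen it expected H6-C6 to be stretched further at the transition state than C3-H5 is formed. The forecaster judged that breaking an unactivated methyl bond in a neutral ring with poor orbital alignment should make the barrier high.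

What has to be known to test this? The geometry of the ring comes before anything else. The calculation gives lengths of 1.34 Å for C3-H5 and 1.30 Å for N2-H6 and 1.38 Å for H5-C5 and 1.38 Å for H6-C6 at the transition state. On the forming bond to carbon: the forecast of 1.45 Å for C3-H5 came out 0.11 Å too long, which counts as a hit. On the breaking methyl bond: the forecast of 1.38 Å for H6-C6 came out exactly right, which counts as a hit.

Do lengths alone tell how far a bond has changed? A bond to nitrogen and a bond to carbon have different lengths of their own, and a common scale is needed. Here by bond order is meant the Wiberg bond order in the IAO basis, by charge the IAO charge, at B3LYP-D3(BJ)/def2-SVP on the data set's geometries. On the two forming bonds, the bond order of C3-H5 at the transition state, 0.45, and that of N2-H6, 0.46, are about the same. On the two breaking bonds, the bond order of H5-C5 at the transition state, 0.45, and that of H6-C6, 0.44, are about the same. Counted as shares of each bond's change: H6-C6 has made 54% of its change in bond order at the transition state, and C3-H5 has made 51% of its change in bond order. On which of these two has come further: the blind forecast that H6-C6 would be further along than C3-H5 at the transition state does not hold: at the transition state, H6-C6 and C3-H5 are about equally far along. For the ring as a whole the calculation gives a synchronicity of 0.99 at the transition state, and the four forming and breaking bonds have made 52% of their change in bond order on average at the transition state. What about the heavy-atom bonds in the ring? The calculation gives a bond order of 1.29 for C5-C6 and a bond order of 1.57 for N2-C3. As to where the saddle point stands between the two sides, this is a central transition state.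

Is there any sign of a hydride on one side of the ring and a proton on the other? The charges speak to that question. The calculation gives H5 with a charge of 0.09 e at the transition state and H6 with a charge of 0.22 e.

Only now the energies, and a sceptic asks how they are counted and whose they are. In this text barriers are counted from the separate reactants, each as the data set optimised it on its own; unless something else is named they are given in electronic energy, in the gas phase, at B3LYP-D3/TZVP. The energies are the RGD1 data set's own, at B3LYP-D3/TZVP; the set assigned the saddle point to this reaction with a trained classifier and reports no path followed from it at a DFT level; bond orders and charges are ours, at B3LYP-D3(BJ)/def2-SVP on the data set's geometries. How high is the climb? The calculation gives a barrier of 62.1 kcal/mol in electronic energy at B3LYP-D3/TZVP in the gas phase (above the separate reactants, each as the data set optimised it on its own). On that height: the blind forecast of 46.0 kcal/mol for the barrier in electronic energy at B3LYP-D3/TZVP in the gas phase (above the separate reactants, each as the data set optimised it on its own) came out 16.1 kcal/mol too low. How do the two sides compare? The calculation gives a reaction energy of 9.9 kcal/mol in electronic energy at B3LYP-D3/TZVP in the gas phase (between the molecules of the two sides, each as the data set optimised it on its own). For the way back it gives a 52.2 kcal/mol reverse barrier in electronic energy at B3LYP-D3/TZVP in the gas phase (above the separate products, each as the data set optimised it on its own).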